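A dimethylsilyl group on one end of a three-carbon chain and a dimethyl acetal carbon on the other end: these are the groups that the drawing `COC(OC)/[CH:8]=[CH:7]/[CH2:4][SiH:3](C)C>>COC(OC)[C@H:8]([CH:7]=[CH2:4])[SiH:3](C)C` places around the reacting atoms. As drawn, from left to right, this step is a 1,3-silyl shift of an allylsilane.

Take the reactant piece by piece. Si3 carries one hydrogen and two methyl groups, and its fourth bond goes to C4. C4 is a methylene carbon with two hydrogens, and its other neighbour is C7. C7 bears one hydrogen and is doubly bonded to C8. C8 bears one hydrogen and the acetal carbon, which holds two methoxy groups and a hydrogen of its own. Across the double bond, C4 and the acetal carbon are drawn trans. Silicon stands on one end of the allyl unit and the acetal carbon stands next to the other end, with C7 in the middle bearing nothing but its hydrogen.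

Four bonds change. Si3-C8 forms. Si3-C4 breaks. C4-C7 rises to a double bond, and C7-C8 drops to a single bond. The hydrogen and the two methyl groups on Si3 stay in place, and nothing changes at the acetal carbon or its two methoxy groups.

In the product, `[CH2:4]=[CH:7][C@@H:8](C(OC)OC)[SiH:3](C)C`, C8 bears four different groups: a hydrogen, the dimethylsilyl group, the acetal carbon and a vinyl group. It is drawn as a stereocentre of defined configuration. C4 is now a terminal methylene carbon.

Geometries from B3LYP-D3(BJ)/def2-SVP; on them electronic energies in the gas phase, barriers from the reactant at its lowest located minimum. Between B3LYP-D3(BJ)/def2-SVP and B3LYP-D3(BJ)/def2-TZVP this step's barrier moves by -1.1 kcal/mol: from 49.3 kcal/mol to 48.2 kcal/mol. Its class, 138 steps computed alike, has a median of -1.3 kcal/mol for that change, with eight of ten from -1.6 kcal/mol to -0.9 kcal/mol: this step lies inside that span. Add the class's median to a barrier at B3LYP-D3(BJ)/def2-SVP: in eight of ten or more of these steps the sum lay within 0.4 kcal/mol of the barrier at B3LYP-D3(BJ)/def2-TZVP; on a next step of the class allow for as much. This step's own sum, 48.0 kcal/mol, misses its barrier at B3LYP-D3(BJ)/def2-TZVP by 0.2 kcal/mol: within the allowance; taken as it is, the barrier at B3LYP-D3(BJ)/def2-SVP misses that at B3LYP-D3(BJ)/def2-TZVP by 1.1 kcal/mol; this step is itself among the 138 steps counted.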